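`c1ccc(-c2ccccc2[C:10]2=[CH:8][C:5](=[O:9])[C:1](=[O:6])[O:4]2)cc1>>c1ccc(-c2ccccc2[C:10]([CH:8]=[C:5]=[O:9])=[O:4])cc1.[C-:1]#[O+:6]`

`c1ccc([C:10]2=[CH:8][C:5](=[O:9])[C:1](=[O:6])[O:4]2)c(C2OCCO2)c1>>c1ccc([C:10]([CH:8]=[C:5]=[O:9])=[O:4])c(C2OCCO2)c1.[C-:1]#[O+:6]`

Each of the two reactions drawn here, read from left to right, is a loss of carbon monoxide from a furan-2,3-dione to an alpha-oxoketene.

The single change between the two structures is one group on the benzene ring: the phenyl member carries a phenyl group there, and the 1,3-dioxolan-2-yl member carries a 1,3-dioxolan-2-yl group, a saturated five-membered ring with two oxygens, bonded through the carbon that stands between them. Each reactant holds a five-membered ring made of O4, C1, C5, C8 and C10. C1 and C5 are neighbouring carbonyl carbons: C1 bears O6 and is bonded to the ring oxygen O4, and C5 bears O9. C8 carries a hydrogen and is double-bonded to C10, which bears the benzene ring. The changed group stands ortho, on the ring carbon next to the one bonded to C10. That places it further off, on no reacting atom and next to none. In both reactions two bonds break, O4-C1 and C1-C5, and no new bond forms between separate atoms. C1 leaves with O6 as carbon monoxide, and C1-O6 becomes the triple bond of that molecule. In the opened chain, O4-C10 rises to a double bond, C8-C10 drops to a single bond and C5-C8 rises to a double bond. C10 is now a ketone carbon, and C8, C5 and O9 make up the ketene end of the second product, which keeps the benzene ring and its group.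

The kind of energy and the medium stay the same throughout: electronic energy, in the gas phase; no lower barrier is named where the two lie within 1.0 kcal/mol; both levels use one set of geometries, optimised at B3LYP-D3(BJ)/def2-SVP; either member's barrier starts from the reactant at its lowest located minimum.

The phenyl member's barrier stands at 28.6 kcal/mol and the 1,3-dioxolan-2-yl member's at 29.9 kcal/mol at B3LYP-D3(BJ)/def2-SVP: the phenyl member has the lower barrier, by 1.3 kcal/mol.

At B3LYP-D3(BJ)/def2-TZVP the barrier is 25.2 kcal/mol for the phenyl member and 26.2 kcal/mol for the 1,3-dioxolan-2-yl member: the two lie 1.0 kcal/mol apart, too close to call.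

The change from B3LYP-D3(BJ)/def2-SVP to B3LYP-D3(BJ)/def2-TZVP moves the phenyl member's barrier by -3.4 kcal/mol and the 1,3-dioxolan-2-yl member's by -3.7 kcal/mol; the 1,3-dioxolan-2-yl member's barrier less the phenyl member's makes a gap of +1.3 kcal/mol before the change and of +1.0 kcal/mol after, a move of 0.3 kcal/mol.

For the 345 pairs counted in this class, which 238 reactions make up, barriers move by 3.4 kcal/mol in the median, gaps by 0.2 kcal/mol, each taken without its sign; in eight of ten pairs the gap moves by 0.7 kcal/mol at most; counted over the 196 pairs whose gap is called at B3LYP-D3(BJ)/def2-SVP: the same order at B3LYP-D3(BJ)/def2-TZVP in 179, the other order in none, too close to call in 17; this pair is among those counted.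

With a further pair of the class in view, the gap at B3LYP-D3(BJ)/def2-TZVP is usually found within 0.7 kcal/mol of the gap at B3LYP-D3(BJ)/def2-SVP; the barriers themselves move at least twice as far: 3.4 kcal/mol in the median against 0.2 kcal/mol; none of these numbers says how accurate either level is.

The gap of this pair moves by 0.3 kcal/mol, which lies within the 0.7 kcal/mol that covers eight cases of ten; and the order that is called at B3LYP-D3(BJ)/def2-SVP cannot be called at B3LYP-D3(BJ)/def2-TZVP.

How often such an estimate holds was counted on some computed cases of the class; for further cases it may hold less often.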